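I start from the drawing. The step as drawn is `CC/[CH:6]=[N+:4](/C)[CH2-:1].c1cc([C:3]#[CH:7])co1>>CC[C@H:6]1[N:4](C)[CH2:1][C:3](c2ccoc2)=[CH:7]1`. I read the left side atom by atom. C6 carries an ethyl group and one hydrogen. C6 is double-bonded to N4. N4 carries a methyl group and the formal positive charge. N4 is also bonded to C1. C1 is a methylene end with the formal negative charge. That is one partner. In the other partner, C3 and C7 are the two carbons of a triple bond. C3 carries a furan ring, joined through a ring carbon that is not bonded to the ring oxygen. C7 carries one hydrogen and sits at the open end of the triple bond.

As drawn, from left to right, this step is a 1,3-dipolar cycloaddition of an azomethine ylide to an alkyne.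

Now I count what has to change. C6-C7 is a new bond. C1-C3 is a new bond. Three of the ring atoms come from the first partner: C6, N4 and C1. Two come from the second: C3 and C7. The product ring has five atoms, one of them nitrogen. C6-N4 drops to a single bond. C3 and C7 are joined by a double bond on the right, and the furan ring stays on C3. On the right, C6 is a stereocentre that carries the ethyl group, and N4 keeps its methyl group. The formal charges are gone from the right side. That settles what the drawing can tell me, and I commit to this list of atoms.

Before any number I fix the terms: energies are given in electronic energy at B3LYP-D3(BJ)/def2-SVP in the gas phase and a barrier is counted from the complex of the two partners, unless something else is named. Also, the bond orders are of Wiberg's kind, in the IAO basis. Along the path the bonds change in one stage.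

Where does the transition state lie? The transition state lies at 28% of the stretch of the path in which the bonds change. How far have the bond changes come there? Judged by how far the bond changes have come at the transition state, 19% on average (under 40% early, over 60% late), the transition state is early; the per cent of the stretch says where it lies on the way, which is another measure.

Now I look at C6-C7 and C1-C3. At 28% of the stretch of the path in which the bonds change, the electronic energy at B3LYP-D3(BJ)/def2-SVP in the gas phase is 4.2 kcal/mol above the complex of the two partners, with C6-C7 at 2.43 Å (bond order 0.22), C1-C3 at 2.61 Å (0.17).

How high is the barrier? The calculation gives a barrier that comes to 4.2 kcal/mol above the complex of the two partners, in electronic energy at B3LYP-D3(BJ)/def2-SVP in the gas phase. Beside it I set a barrier that comes to 5.3 kcal/mol above the complex of the two partners, in electronic energy at ωB97M-V/def2-TZVP//B3LYP-D3(BJ)/def2-SVP in the gas phase.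

I go on along the path and look at C6-C7 and C1-C3 again. At 100% of the stretch of the path in which the bonds change, the electronic energy at B3LYP-D3(BJ)/def2-SVP in the gas phase is 61.2 kcal/mol below the complex of the two partners, with C6-C7 at 1.58 Å (bond order 0.97), C1-C3 at 1.57 Å (0.95). From the point at 100% of that stretch the energy has 17.1 kcal/mol yet to fall to the minimum at the product end of the path. The step comes out with a reaction energy that comes to -78.3 kcal/mol between the minima at the two ends of the path, in electronic energy at B3LYP-D3(BJ)/def2-SVP in the gas phase.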